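I start with what the forecaster could see, and what not. It had the two drawn structures, the list of changing bonds, the method and the medium. It had no number from the calculation.

I read the structures myself. The reactant is `C=[N:7][O:4][NH:2]C(C)O`. A methylene imine ends at N7. N7 is bonded to O4, and O4 is bonded to N2. N2 carries a hydrogen and the carbon that bears a methyl group and a hydroxyl group. The product is `C=[N:7][N@@H+:2]([C@H](C)O)[O-:4]`. Now N7 sits on N2. O4 remains attached to N2 and carries a formal negative charge. N2 has four neighbours and a formal positive charge. I commit to the bookkeeping. N2-N7 forms. O4-N7 breaks. N7 moves from one end of the oxygen-nitrogen link to the other.

Now the forecast, retold. The forecaster reasoned that N7 would have to pass through a tight triangle with N2 and O4. It thought that the substituents on N2 would give little help. It reasoned that N7 would be only a weak nucleophile. It argued that moving a nitrogen between two heteroatoms while separated charges build up without solvent should be costly, so it expected a high barrier. The forecaster judged the step to be uphill in energy, so it expected a transition state that looks like the product. It pictured N2-N7 as largely made at that point, and it pictured O4-N7 as considerably stretched.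

On to the calculation. I take geometry before energy. I look at the forming contact. The optimised saddle point has N2-N7 at 1.73 Å at the transition state. For scale, the path ends with N2-N7 at 1.63 Å at the product end of the path. On this distance, the blind forecast of 1.80 Å for N2-N7 at the transition state is 0.07 Å longer than the calculated value and counts as a hit.

Next the breaking bond. The path starts with O4-N7 at 1.38 Å at the reactant end of the path. At the saddle point I find O4-N7 at 1.80 Å at the transition state. The forecast of 1.90 Å for O4-N7 is 0.10 Å longer than the calculated value and counts as a hit.

How far have the bonds come? I need a convention here: the bond orders are of Wiberg's kind, in the IAO basis and the charges are IAO charges, at B3LYP-D3(BJ)/def2-SVP. The saddle point shows a bond order of 0.57 for N2-N7 at the transition state and a bond order of 0.49 for O4-N7. In terms of progress, N2-N7 stands at 77% of its change in bond order. Likewise, O4-N7 stands at 66% of its change in bond order. On average the two forming and breaking bonds stand at 72% of their change in bond order. I also note that along the path the bonds change in one stage, with a synchronicity of 0.92 at the transition state. As to where the saddle point lies on the path, the blind forecast that the transition state would be late holds: this is a late transition state.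

I check the charges on the three atoms, each against its start. The reactant end has O4 with a charge of -0.21 e at the reactant end of the path, and the saddle point has O4 with a charge of -0.47 e at the transition state. For the amine nitrogen I find N2 with a charge of -0.24 e at the reactant end of the path, then N2 with a charge of -0.03 e at the transition state. The migrating nitrogen gives N7 with a charge of -0.07 e at the reactant end of the path, then N7 with a charge of -0.01 e at the transition state.

Now the energies. The convention comes in here: the level is ωB97M-V/def2-TZVP//B3LYP-D3(BJ)/def2-SVP in the gas phase and the energies are given in electronic energy, unless something else is named; a barrier is counted from the minimum at the reactant end of the path. I take the balance of the step before the climb. The two ends of the path give a reaction energy in electronic energy between the minima at the two ends of the path at ωB97M-V/def2-TZVP//B3LYP-D3(BJ)/def2-SVP in the gas phase that comes to -1.8 kcal/mol.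

How high is the climb? I walk through the methods one at a time. The geometry method itself yields a 71.6 kcal/mol barrier in electronic energy above the minimum at the reactant end of the path at B3LYP-D3(BJ)/def2-SVP in the gas phase. A second functional on the same structures returns a 76.2 kcal/mol barrier in electronic energy above the minimum at the reactant end of the path at M06-2X/def2-TZVP//B3LYP-D3(BJ)/def2-SVP in the gas phase. The reference method closes the set with a 74.6 kcal/mol barrier in electronic energy above the minimum at the reactant end of the path at ωB97M-V/def2-TZVP//B3LYP-D3(BJ)/def2-SVP in the gas phase. For the height of the barrier, the blind forecast of 45.0 kcal/mol for the barrier in electronic energy above the minimum at the reactant end of the path at ωB97M-V/def2-TZVP//B3LYP-D3(BJ)/def2-SVP in the gas phase lies 29.6 kcal/mol under the calculated value.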